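Start at the reactant end of the path, before any bond has started to change: two neutral molecules, and the whole step drawn out is `C[S:4]C1=CC(=O)CCC1.C[C:8](=[O:9])[O:7][OH:5]>>C[S@@:4](C1=CC(=O)CCC1)=[O:5].C[C:8]([OH:9])=[O:7]`. As drawn, from left to right, this step is an oxidation of a sulfide or thiophene at sulfur by a peracid.

Take the sulfide first, `C[S:4]C1=CC(=O)CCC1`. Its ring has six atoms, and among them are a ketone carbon and one carbon-carbon double bond. S4 carries a methyl group and one ring carbon, and that ring carbon is one end of the double bond. The other end of the double bond bears one hydrogen and is bonded straight to the ketone carbon. The remaining neighbour of the sulfur-bearing carbon is a methylene group, one of three in the ring. S4 has two carbons on it and no oxygen yet.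

Now the oxidant, peracetic acid, `C[C:8](=[O:9])[O:7][OH:5]`. A methyl group sits on C8, C8 carries O9 as its carbonyl oxygen, and C8 is single-bonded to O7. O7 is bonded to O5, and O5 carries H5. The named atoms of this molecule make one chain: O9, C8, O7, O5, H5. S4 comes in at O5, the atom next to the end of that chain.

Reading across the arrow, two bonds form: S4-O5 and H5-O9. Two bonds break: O5-H5 and O5-O7. O5 leaves the peracid and ends up on S4. H5 starts at one end of the chain and ends up on the atom at the other end, O9, in the same step. At C8 the two oxygens swap roles: O7-C8 rises to a double bond, and C8-O9 drops to a single bond.

The products are the sulfoxide `C[S@:4](=[O:5])C1=CC(=O)CCC1` and acetic acid `C[C:8](=[O:7])[OH:9]`. In the sulfoxide, S4 carries O5, the methyl group and the same ring carbon, and the drawing gives a defined configuration at sulfur. In the acid, O7 is the carbonyl oxygen and O9 carries the former H5. The ring is drawn unchanged, with its double bond and its ketone where they were.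

How far a bond has come means the share that it has made of its change in Wiberg bond order between the path's two ends; energies are electronic, at B3LYP-D3(BJ)/def2-SVP, in the gas phase, counted from the complex of the two partners. The barrier comes to 21.9 kcal/mol, the reaction energy to -32.1 kcal/mol. The saddle point has S4-O5 at 2.07 Å (bond order 0.48), H5-O9 at 1.61 Å (bond order 0.16), O5-H5 at 1.01 Å (bond order 0.71) and O5-O7 at 1.89 Å (bond order 0.45). On the mean the four forming and breaking bonds have come 30% of their way at the saddle point; the 80 steps of its class computed alike show a median of 26%, eight of ten between 21% and 32%: this step lies inside that span. Up to a reaction energy of -41.9 kcal/mol, their median, these steps make up the more downhill half, with saddle points at a median of 24%; the other half at 28%: in this class the bonds have come less far at the saddle points of the more downhill steps; this step is of the less downhill half. Beside two other classes computed alike, from the most downhill on, each with its median reaction energy and the median of how far the bonds have come at its saddle points: this step's own class, 80 steps: -41.9 kcal/mol, 26%; 101 steps of the kind a ring closure of an N-acyl nitrile imine to a 1,3,4-oxadiazole: -31.7 kcal/mol, 16%; 117 steps of the kind a four-centre beta-elimination of a 2-substituted ethylsilane: -7.2 kcal/mol, 54%. Eight of ten or more of the steps of this step's class keep within 6 points of its median; allow for as much on a next step of the class; less far the more downhill that next step is. The def2-SVP basis is too small for the bonds of oxidised sulfur. On the same geometries the more reliable ωB97M-V/def2-TZVP gives this step a reaction energy of -42.8 kcal/mol. At ωB97M-V/def2-TZVP the median reaction energy for this step's class would be about -52 kcal/mol in place of -41.9 kcal/mol. At ωB97M-V/def2-TZVP the median reaction energy for the ring closure of an N-acyl nitrile imine to a 1,3,4-oxadiazole would be about -41 kcal/mol in place of -31.7 kcal/mol.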